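Notes to self on what "the barrier" means for this cycloaddition. Start from the drawings. The dipole `N#C[C:8]#[N+:2][O-:4]` carries a cyano group on C8, and C8 is joined through N2 to O4, which bears the formal negative charge. The alkene `COC(=O)[C:1](CO)=[CH2:6]` has an ester group and a hydroxymethyl group on C1, while C6 is a plain methylene end. C8-C1 forms and O4-C6 forms, so a ring of five atoms closes, giving `COC(=O)[C@:1]1(CO)[CH2:6][O:4][N:2]=[C:8]1C#N` with C1 as a carbon bearing four carbon neighbours.

The forecaster reasoned that the cyano group makes the dipole highly reactive. It reasoned that the alkene is itself electron-poor, so that the orbital match would be only moderate. It expected the two substituents on C1 to add some cost on top of a generic barrier for a nitrile oxide and a simple alkene. For the reaction energy, the forecaster argued that two pi bonds are traded for two strong sigma bonds in a relaxed ring, and it expected the cyano group and the quaternary carbon to trim the release slightly.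

Convention before any number: what follows is electronic energy at ωB97M-V/def2-TZVP on geometries from B3LYP-D3(BJ)/def2-SVP in the gas phase wherever nothing else is named, with each barrier counted from the separated molecules. The saddle point stands at a barrier in electronic energy above the separated molecules at ωB97M-V/def2-TZVP//B3LYP-D3(BJ)/def2-SVP in the gas phase that comes to 11.2 kcal/mol. On that barrier, the blind forecast of 13.0 kcal/mol for the barrier in electronic energy above the separated molecules at ωB97M-V/def2-TZVP//B3LYP-D3(BJ)/def2-SVP in the gas phase came out 1.8 kcal/mol too high, which counts as a hit. The other side of the step comes out as a reaction energy of -50.2 kcal/mol in electronic energy between the separate, relaxed molecules of the two sides at ωB97M-V/def2-TZVP//B3LYP-D3(BJ)/def2-SVP in the gas phase. The blind forecast of -45.0 kcal/mol for the reaction energy in electronic energy between the separate, relaxed molecules of the two sides at ωB97M-V/def2-TZVP//B3LYP-D3(BJ)/def2-SVP in the gas phase came out 5.2 kcal/mol too high.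

Now the kind of energy. Zero-point energy is the vibrational energy that a molecule keeps even in its lowest vibrational state. With it, the calculation has a barrier in electronic energy with zero-point energy above the separated molecules at ωB97M-V/def2-TZVP//B3LYP-D3(BJ)/def2-SVP in the gas phase that comes to 11.4 kcal/mol. Next in line is a barrier in enthalpy above the separated molecules at ωB97M-V/def2-TZVP//B3LYP-D3(BJ)/def2-SVP in the gas phase that comes to 10.9 kcal/mol. The free-energy version is a barrier in free energy (harmonic, 1 atm) above the separated molecules at ωB97M-V/def2-TZVP//B3LYP-D3(BJ)/def2-SVP in the gas phase that comes to 23.0 kcal/mol. Treating the low modes differently yields a barrier in free energy (low modes after Grimme, 1 atm) above the separated molecules at ωB97M-V/def2-TZVP//B3LYP-D3(BJ)/def2-SVP in the gas phase that comes to 23.6 kcal/mol. Changing the standard state as well leaves a barrier in free energy (low modes after Grimme, 1 M) above the separated molecules at ωB97M-V/def2-TZVP//B3LYP-D3(BJ)/def2-SVP in the gas phase that comes to 21.7 kcal/mol.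

Finally the starting point of the count. The same saddle point also has a barrier in electronic energy above the complex of the two partners at ωB97M-V/def2-TZVP//B3LYP-D3(BJ)/def2-SVP in the gas phase that comes to 17.8 kcal/mol. And in free energy from that zero I get a barrier in free energy (harmonic, 1 atm) above the complex of the two partners at ωB97M-V/def2-TZVP//B3LYP-D3(BJ)/def2-SVP in the gas phase that comes to 20.8 kcal/mol.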